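Bonds to make and bonds to change, by atom label, in `O=C(C(F)(F)F)[C:9]([CH:2]=[C:5]=[O:8])=[O:4].C[C:7](C(F)(F)F)=[O:1]>>C[C@@:7]1(C(F)(F)F)[O:4][C:9](C(=O)C(F)(F)F)=[CH:2][C:5](=[O:8])[O:1]1`. The step drawn here, read from left to right, is a [4+2] cycloaddition of an alpha-oxoketene with a carbonyl compound to a 1,3-dioxin-4-one.

Two bonds form: O4-C7 and C5-O1. Nothing is cut outright; everything else is a change of bond order. C7-O1 drops to a single bond. O4-C9 drops to a single bond. C2-C5 drops to a single bond. C9-C2 rises to a double bond.

Now the molecules. The alpha-oxoketene is an open chain. Its reacting stretch runs O4, C9, C2, C5: a ketone carbonyl at O4 and C9, joined by the single bond C9-C2 to the ketene unit, where C2 is double-bonded to C5 and C5 is double-bonded to O8. C2 carries one hydrogen. C9 carries a trifluoroacetyl group, whose own carbonyl and trifluoromethyl group stay as drawn on both sides of the arrow.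

The partner is a ketone with its carbonyl at C7 and O1. C7 carries a methyl group and a trifluoromethyl group, and neither of them is touched in the step.

So each reactant brings its own reacting ends: O4 and C5 from the oxoketene, C7 and O1 from the ketone. New in the product is a six-membered ring of O4, C9, C2, C5, O1 and C7. C7 is now a stereocentre, drawn as one configuration, with two ring oxygens, the methyl group and the trifluoromethyl group. C5 is now a lactone-type carbonyl carbon, still drawn with its double bond to O8, and C2 is a ring vinyl carbon that keeps its hydrogen.

Geometries from B3LYP-D3(BJ)/def2-SVP; on them electronic energies in the gas phase, barriers from the complex of the two partners. At B3LYP-D3(BJ)/def2-SVP the saddle point lies 1.0 kcal/mol below the separated molecules and above the complex to which they first bind, 8.8 kcal/mol below them: the barriers here count from that complex. The depth of the complex is no sharp number here: in a double-zeta basis close partners borrow each other's basis functions, and that lowers both the complex and the transition state by a few kcal/mol against the separated molecules. This step's barrier is 7.8 kcal/mol at B3LYP-D3(BJ)/def2-SVP and 11.3 kcal/mol at ωB97M-V/def2-TZVP: it moves by +3.5 kcal/mol. Its class, 248 steps computed alike, has a median of +3.2 kcal/mol for that change, with eight of ten from +2.1 kcal/mol to +3.8 kcal/mol: this step lies inside that span. For a next step of this class computed alike: add the class's median to the barrier at B3LYP-D3(BJ)/def2-SVP and allow for 1.1 kcal/mol: in eight of ten or more of these steps the sum lay that near the barrier at ωB97M-V/def2-TZVP. This step's own sum, 11.0 kcal/mol, misses its barrier at ωB97M-V/def2-TZVP by 0.3 kcal/mol: within the allowance; taken as it is, the barrier at B3LYP-D3(BJ)/def2-SVP misses that at ωB97M-V/def2-TZVP by 3.5 kcal/mol; this step is one of the 248 steps counted.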